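Here is our molecule on the board: `C[C@H:8](N1CC[C@H](NS(=O)(=O)c2cc3sc(Cl)cc3s2)C1=O)[C:3](=O)[N:7]1[CH2:2][CH2:6][O:1][CH2:4][CH2:5]1`. We start at the far end, at the chlorine on the fused thiophene rings. From those rings a sulfonyl group leads to a sulfonamide nitrogen, and that nitrogen sits on a lactam ring carbon next to the lactam carbonyl. This ring carbon is a stereocentre. We follow the lactam ring round to its nitrogen, which carries C8. C8 is a second stereocentre and holds a methyl group and a hydrogen. From C8 we step to the amide carbonyl carbon C3, and C3 is bonded to N7. Here the walk reaches the moving part, a morpholine ring running C2-C6-O1-C4-C5 and back to N7. C2 and C5 flank N7, C4 and C6 flank O1, and O1 sits across the ring from N7. All four ring carbons are methylene groups, and the acyl group on N7 is the ring's only substituent.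

The drawing leaves us with questions. What shapes does the ring take at its two ends? Does N7 stay flat while the ring folds, or does it pucker? Does the amide at C3-N7 twist at the top? What does the fold cost in energy, going and returning?

No bond forms or breaks: this is a morpholine ring leaving its chair. The two minima are a chair and a boat-like form. The sum of the three bond angles at N7 moves from about 360° through 360° at the top to about 360°. The departure from flat about C3-N7 measures about 5° at the top.

Gas phase and electronic energy hold throughout, and the start of the turn is the zero; a free energy is named as such. No DFT was run here: OrbMol v2 is a neural network potential fitted to ωB97M-V/def2-TZVPD data; only one starting conformer was followed. On its way the ring crosses a saddle point 6.3 kcal/mol above the start in electronic energy, which we also write as 6.0 kcal/mol as a free energy of activation (298 K, low modes after Grimme). The end lies 4.0 kcal/mol above the start in electronic energy. The free energy of the step comes to 3.7 kcal/mol. The boat-like form then faces a barrier of 2.3 kcal/mol in electronic energy for the way back. The step stops short of the other chair, which was not computed.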